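`C[C:4]#[C:9][CH2:8][O:7][S@:5](=O)C1OCCO1`

What does the barrier of this step come to at each level of theory, and what does each change of level do to it?

At the saddle point the reacting atoms form a ring of five, C4, C9, C8, O7 and S5, in the step `C[C:4]#[C:9][CH2:8][O:7][S@:5](=O)C1OCCO1>>C[C:4](=[C:9]=[CH2:8])[S:5](=O)(C1OCCO1)=[O:7]`. As drawn, from left to right, this step is a [2,3] rearrangement of a propargyl sulfinate to an allenyl sulfone.

Reading the left side, S5 carries O7, a second oxygen and a carbon of a ring that holds two oxygen atoms. O7 leads on to the methylene carbon C8, and C8 is joined to C9. C9 is triply bonded to C4, which bears a methyl group. Reading the right side, C4-S5 forms and C8-O7 breaks. C9-C8 rises to a double bond, and O7-S5 rises to a double bond. The triple bond between C4 and C9 becomes a double bond, and C4, C9 and C8 now stand in a row, joined by two double bonds.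

The saddle point and the minima on both sides were optimised at B3LYP-D3(BJ)/def2-SVP. Every other level in this answer is a single point on those geometries. Two questions are open. How high is the saddle point at each level? What energy separates the two minima at each level?

For all that comes, unless the sentence names something else, read every energy as electronic energy at B3LYP-D3(BJ)/def2-SVP in the gas phase and every barrier as measured from the minimum at the reactant end of the path.

The shifts come before the barriers, and the dispersion term is the opening item, as it belongs to the geometry's own level. At B3LYP-D3(BJ)/def2-SVP, in electronic energy, the D3(BJ) dispersion term lowers the barrier, counted from the minimum at the reactant end of the path, by 2.9 kcal/mol. Two further levels remain, each with a functional and a basis set of its own. For the next of them, from B3LYP-D3(BJ)/def2-SVP to M06-2X/def2-TZVP//B3LYP-D3(BJ)/def2-SVP the barrier, counted from the minimum at the reactant end of the path, rises by 2.9 kcal/mol; both barriers are in electronic energy in the gas phase. For the remaining one, from B3LYP-D3(BJ)/def2-SVP to ωB97X-D/6-311+G(d,p)//B3LYP-D3(BJ)/def2-SVP the barrier, counted from the minimum at the reactant end of the path, rises by 3.7 kcal/mol; both barriers are in electronic energy in the gas phase.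

Now the barriers themselves, in the same order of levels. On the geometries optimised at B3LYP-D3(BJ)/def2-SVP, the saddle point's and those of the minima on both sides, the barrier in electronic energy above the minimum at the reactant end of the path in the gas phase comes to 32.5 kcal/mol at B3LYP-D3(BJ)/def2-SVP, 35.4 kcal/mol at B3LYP/def2-SVP, 35.4 kcal/mol at M06-2X/def2-TZVP and 36.2 kcal/mol at ωB97X-D/6-311+G(d,p).

The second question concerns the two minima alone, the structure on the left and `C=C=C(C)S(=O)(=O)C1OCCO1` on the right. The calculation finds a reaction energy that comes to -0.9 kcal/mol in electronic energy between the minima at the two ends of the path at B3LYP-D3(BJ)/def2-SVP in the gas phase. The single point that leaves out the dispersion term yields a reaction energy that comes to 3.0 kcal/mol in electronic energy between the minima at the two ends of the path at B3LYP/def2-SVP//B3LYP-D3(BJ)/def2-SVP in the gas phase. The next single point returns a reaction energy that comes to -8.4 kcal/mol in electronic energy between the minima at the two ends of the path at M06-2X/def2-TZVP//B3LYP-D3(BJ)/def2-SVP in the gas phase. The remaining single point yields a reaction energy that comes to -3.0 kcal/mol in electronic energy between the minima at the two ends of the path at ωB97X-D/6-311+G(d,p)//B3LYP-D3(BJ)/def2-SVP in the gas phase.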